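`C[C:2](=[O:3])[N:9](C)[SiH2:4]C(F)F`

Let us begin with what sits where on the board. N9 carries a methyl group, the carbonyl carbon C2 and the silicon Si4. C2 also carries a methyl group and its double bond to O3. Si4 carries two hydrogens and a difluoromethyl group. The change we are looking at is `C[C:2](=[O:3])[N:9](C)[SiH2:4]C(F)F>>C/[C:2]([O:3][SiH2:4]C(F)F)=[N:9]\C`. The step drawn here, read from left to right, is a 1,3-shift of a silyl group from nitrogen to oxygen. Si4-O3 is the new bond, Si4-N9 breaks, N9-C2 rises to a double bond and C2-O3 drops to a single bond.

What can we say with no calculation in hand? The forecaster pictured silicon bridging N9 and O3 at once. It reasoned that silicon would tolerate such bridging well. The forecaster argued that O3 should attack silicon while N9 would still be attached. The forecaster thought that the difluoromethyl group would make silicon more electrophilic and pull the barrier down. Turning to the two sides of the step, we retrace a balance. The forecaster reasoned that silicon would bind oxygen more strongly than nitrogen, which should favour the oxygen-bound form. It reasoned that the lost stabilisation of the amide should oppose this. The forecaster thought that the electron-poor silicon should tip the balance toward oxygen. It concluded that the step should run downhill.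

Now we need numbers. For everything that follows, the level is ωB97M-V/def2-TZVP//B3LYP-D3(BJ)/def2-SVP in the gas phase and the energies are given in electronic energy, unless something else is named; a barrier is counted from the reactant at its lowest located minimum.

How high is the saddle point? The calculation finds a barrier in electronic energy above the reactant at its lowest located minimum at ωB97M-V/def2-TZVP//B3LYP-D3(BJ)/def2-SVP in the gas phase that comes to 11.2 kcal/mol. As for the height of that climb, the blind forecast of 22.0 kcal/mol for the barrier in electronic energy above the reactant at its lowest located minimum at ωB97M-V/def2-TZVP//B3LYP-D3(BJ)/def2-SVP in the gas phase was 10.8 kcal/mol too high.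

Next we walk through the kinds of energy for this same saddle point, starting from that bare electronic value. With zero-point energy included we arrive at a barrier in electronic energy with zero-point energy above the reactant at its lowest located minimum at ωB97M-V/def2-TZVP//B3LYP-D3(BJ)/def2-SVP in the gas phase that comes to 10.6 kcal/mol. Enthalpy gives a barrier in enthalpy above the reactant at its lowest located minimum at ωB97M-V/def2-TZVP//B3LYP-D3(BJ)/def2-SVP in the gas phase that comes to 10.3 kcal/mol. Free energy gives a barrier in free energy (harmonic, 1 atm) above the reactant at its lowest located minimum at ωB97M-V/def2-TZVP//B3LYP-D3(BJ)/def2-SVP in the gas phase that comes to 10.6 kcal/mol. The treatment of low modes brings a barrier in free energy (low modes after Grimme, 1 atm) above the reactant at its lowest located minimum at ωB97M-V/def2-TZVP//B3LYP-D3(BJ)/def2-SVP in the gas phase that comes to 10.9 kcal/mol.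

The standard state of a free energy for dissolved species is a fixed concentration of each species, where a gas is referred to a fixed pressure. On that footing the harmonic treatment leaves us with a barrier in free energy (harmonic, 1 M) above the reactant at its lowest located minimum at ωB97M-V/def2-TZVP//B3LYP-D3(BJ)/def2-SVP in the gas phase that comes to 10.6 kcal/mol. The low-mode treatment leaves us with a barrier in free energy (low modes after Grimme, 1 M) above the reactant at its lowest located minimum at ωB97M-V/def2-TZVP//B3LYP-D3(BJ)/def2-SVP in the gas phase that comes to 10.9 kcal/mol.

Now we keep the geometries and change the method. On the geometries optimised at B3LYP-D3(BJ)/def2-SVP, the saddle point's and those of the minima on both sides, the barrier in electronic energy above the reactant at its lowest located minimum in the gas phase comes to 13.3 kcal/mol at B3LYP-D3(BJ)/def2-SVP, 11.9 kcal/mol at B3LYP/6-31G(d), 12.0 kcal/mol at M06-2X/6-31G(d) and 11.2 kcal/mol at ωB97M-V/def2-TZVP. Against the geometry's own method, going from B3LYP-D3(BJ)/def2-SVP to B3LYP/6-31G(d)//B3LYP-D3(BJ)/def2-SVP, in electronic energy in the gas phase, lowers the barrier, counted from the reactant at its lowest located minimum, by 1.4 kcal/mol. In the same comparison, going from B3LYP-D3(BJ)/def2-SVP to M06-2X/6-31G(d)//B3LYP-D3(BJ)/def2-SVP, in electronic energy in the gas phase, lowers the barrier, counted from the reactant at its lowest located minimum, by 1.3 kcal/mol.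

Last, we ask where the step leads. The calculation gives a reaction energy of 5.7 kcal/mol in electronic energy between the minima at the two ends of the path at ωB97M-V/def2-TZVP//B3LYP-D3(BJ)/def2-SVP in the gas phase. We also have a reaction energy of 7.8 kcal/mol in electronic energy between the minima at the two ends of the path at B3LYP-D3(BJ)/def2-SVP in the gas phase. We note a reaction energy of 4.6 kcal/mol in electronic energy between the separate, relaxed molecules of the two sides at ωB97M-V/def2-TZVP//B3LYP-D3(BJ)/def2-SVP in the gas phase. The blind forecast of -4.0 kcal/mol for the reaction energy in electronic energy between the separate, relaxed molecules of the two sides at ωB97M-V/def2-TZVP//B3LYP-D3(BJ)/def2-SVP in the gas phase was 8.6 kcal/mol too low.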